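A: The bonds to make and break in `CS[C:5](=[S:4])[O:7][C@H:8](C#N)[CH3:6]>>CS[C:5]([SH:4])=[O:7].N#C[CH:8]=[CH2:6]` are these: H6-S4 forms, while H6-C6 and C8-O7 break.

B: That is one bond made and two lost. What happens to the bonds that stay?

A: Three of them change order. At C5, O7-C5 rises to a double bond and C5-S4 drops to a single bond. C6-C8 rises to a double bond.

B: Which hydrogen leaves?

A: H6, one of the three on the methyl carbon C6. The hydrogen on C8 stays where it is drawn.

B: Walk me through the connections from H6 to S4.

A: H6 sits on C6, and C6 is bonded to C8. C8 carries the cyano group and O7. O7 is bonded to C5, and C5 carries S4 and the methylthio group.

B: So the chain runs H6, C6, C8, O7, C5, S4. What does it become?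

A: At the transition state these reacting atoms form a ring of six atoms.

B: And what comes apart from it?

A: Two molecules. One is `CS[C:5](=[O:7])[SH:4]`, where S4 bears the former H6 and O7 is the carbonyl oxygen on C5. The other is `[CH2:6]=[CH:8]C#N`, where the cyano group remains on C8 and C6 is a methylene end.

B: The stereocentre at C8 is gone then. How high is the barrier?

A: Energies are electronic, at B3LYP-D3(BJ)/def2-SVP; the barrier is counted from the minimum at the reactant end of the path; each number in a solvent rests on single points at the gas-phase geometries and is set against the gas phase; 0.5 kcal/mol or less counts as about the same.

B: The ring at the saddle point holds C5 and O7 as well as the hydrogen and its two partners.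

A: The calculation finds a barrier of 32.6 kcal/mol in the gas phase.

B: With the conductor-like model, acetonitrile raises the barrier by 0.6 kcal/mol; toluene raises it by 0.2 kcal/mol: the second counts as about the same as in the gas phase.

A: With SMD, acetonitrile raises the barrier by 0.3 kcal/mol; toluene lowers it by 0.1 kcal/mol: both count as about the same as in the gas phase.

B: The methylthio group on C5 and the cyano group on C8 come through the step as drawn.

A: For each solvent the two continuum models, the conductor-like one and SMD, give barriers within 0.5 kcal/mol of each other.

B: The charges are IAO charges.

A: The named atoms are H6 and its methyl carbon C6, the carbon C8 that bears the cyano group, the oxygen O7, the central carbon C5 and the thiocarbonyl sulfur S4, and at them H6-S4 forms, H6-C6 and C8-O7 break, C6-C8 and O7-C5 each rise to a double bond, and C5-S4 drops to a single bond.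

B: At the transition state the named atoms bear 0.13 e more charge, signs aside, than at the reactant end of the path.

A: Of every 100 steps computed alike whose named atoms bear over 0.10 e more charge, signs aside, at the transition state, acetonitrile in the conductor-like model lowers the barrier in 71, leaves it about the same in 20 and raises it in 9: this step is one of the 9 with the higher barrier; in SMD acetonitrile leaves this step's barrier about the same. With the geometries unchanged, a better level, ωB97M-V/def2-TZVP, gives this step a gas-phase barrier of 40.6 kcal/mol.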